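Student: How does the small ring in `O=[C:1]1[O:8][CH2:4][O:7]1` come apart into `C=O` and `O=C=O`, and how high is the climb?

Tutor: Begin with what the drawing shows. The ring has four atoms: C1, O8, C4 and O7. C1 carries an oxygen outside the ring by a double bond and is joined to both ring oxygens. C4 is a methylene carbon, also joined to both ring oxygens. With labels the reaction reads `O=[C:1]1[O:8][CH2:4][O:7]1>>[O:8]=[CH2:4].O=[C:1]=[O:7]`. Two ring bonds lying across from each other must go: C4-O7 breaks and C1-O8 breaks. What remains joined is C4 with O8 on one side and C1 with O7 on the other, and C4-O8 rises to a double bond while C1-O7 rises to a double bond. The reacting atoms at the transition state are simply the four atoms of the ring.

Now, what would one expect with the structures alone in hand? The forecaster reasoned that the two breaking bonds are unlike each other. It thought that C1-O8 is strengthened by the sharing of an oxygen lone pair with the neighbouring carbonyl group. It reasoned that C4-O7 has no such support, and that O8 could push electrons toward C4 as this bond stretches. The forecaster expected C4-O7 to give way before C1-O8. The forecaster expected no intermediate on the way, only a single passage over one transition state. The forecaster argued that the energy released should pull the transition state toward the reactant side, while it thought that the uneven breaking of the bonds would hold it back, and it guessed a central position. For the barrier, the forecaster thought that the small ring would ease the cleavage, but it held that cutting two carbon-oxygen bonds in a four-centre arrangement should still be costly.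

Let us walk the path and look at the two breaking bonds side by side. Two conventions are needed: unless something else is named, an energy here is an electronic energy at B3LYP-D3(BJ)/def2-SVP in the gas phase, and a barrier is counted from the minimum at the reactant end of the path, and the bond orders are of Wiberg's kind, in the IAO basis. On the way up, at 28% of the stretch of the path in which the bonds change the electronic energy at B3LYP-D3(BJ)/def2-SVP in the gas phase is 21.3 kcal/mol above the minimum at the reactant end of the path, with C4-O7 at 1.69 Å (bond order 0.71), C1-O8 at 1.62 Å (0.68). Keep your eye on the same two bonds beyond the top, where at 74% of that stretch the energy is 21.9 kcal/mol, with C4-O7 at 1.99 Å (bond order 0.15), C1-O8 at 1.98 Å (0.14).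

On the sequence: the blind forecast that C4-O7 would change before C1-O8 along the path does not hold: along the path C1-O8 and C4-O7 change together. On the course of the path: the forecast that the path would run in one stage holds: the path runs in one stage.

Where does the top lie? The calculation finds that the transition state lies at 51% of the stretch of the path in which the bonds change. On the position: the blind forecast that the transition state would be central does not hold: judged by how far the bond changes have come, the transition state is late.

How high is the climb, then? The calculation gives a 31.7 kcal/mol barrier in electronic energy above the minimum at the reactant end of the path at B3LYP-D3(BJ)/def2-SVP in the gas phase. On the same geometries the calculation gives a 33.4 kcal/mol barrier in electronic energy above the minimum at the reactant end of the path at ωB97M-V/def2-TZVP//B3LYP-D3(BJ)/def2-SVP in the gas phase. On the height: the blind forecast of 35.0 kcal/mol for the barrier in electronic energy above the minimum at the reactant end of the path at B3LYP-D3(BJ)/def2-SVP in the gas phase came out 3.3 kcal/mol too high.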